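Before anything can be weighed, the step itself has to be on the table: `COC(=O)[c:7]1[n:5][n:4][n:3](-c2ccc(OC)cc2)[n:9]1>>COC(=O)[C:7]#[N+:9][N-:3]c1ccc(OC)cc1.[N:5]#[N:4]`. On seeing the five-membered ring the forecaster reasoned that giving it up would carry the main cost of the step. The step drawn here, read from left to right, is a loss of dinitrogen from a 2,5-disubstituted tetrazole to a nitrile imine.

What can the drawing alone establish? The ring holds one carbon, C7, and four nitrogens, N3, N4, N5 and N9. C7 is bonded to N5 and N9, and N3 is bonded to N4 and N9. C7 carries the ester group, and N3 carries the para-methoxyphenyl group. Two ring bonds break, C7-N5 and N3-N4. N4 and N5 leave as dinitrogen, and C7, N9 and N3 remain as the open chain of the nitrile imine, with C7-N9 drawn as a triple bond.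

What should a reader ask of these structures with no calculation to hand? The height of the climb comes first. The forecaster reasoned that the ester group would help to stabilise the emerging dipole. It thought that the aryl group on N3 would also help the product side. Both effects were expected to lower the barrier somewhat, but the forecaster judged that the cost of the ring would remain the larger term.

And the geometry of the saddle point? Both breaking bonds should be stretched past their ring values. The forecaster expected C7-N5 to be the more advanced of the two, since the carbon bearing the ester should pull away readily toward the nitrile. N3-N4 was expected to trail, since the aryl-bearing nitrogen should still share density with the departing fragment. The forecaster concluded that the transition state would resemble the products and sit late, because a nitrile imine plus free dinitrogen should lie above the ring.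

Now to the calculation, and the reference has to be fixed at the outset: what follows is electronic energy at ωB97M-V/def2-TZVP on geometries from B3LYP-D3(BJ)/def2-SVP in the gas phase wherever nothing else is named, with each barrier counted from the minimum at the reactant end of the path. How high is the climb from the tetrazole? The calculation gives a 45.6 kcal/mol barrier in electronic energy above the minimum at the reactant end of the path at ωB97M-V/def2-TZVP//B3LYP-D3(BJ)/def2-SVP in the gas phase. The blind forecast of 37.0 kcal/mol for the barrier in electronic energy above the minimum at the reactant end of the path at ωB97M-V/def2-TZVP//B3LYP-D3(BJ)/def2-SVP in the gas phase lies 8.6 kcal/mol under the calculated value. How far apart do the two ends of the path lie? The step as a whole carries an 18.1 kcal/mol reaction energy in electronic energy between the minima at the two ends of the path at ωB97M-V/def2-TZVP//B3LYP-D3(BJ)/def2-SVP in the gas phase.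

Next comes the structure at the top of the climb, and the terms need defining for that: bond orders are Wiberg bond orders in the IAO basis and charges are IAO charges, at B3LYP-D3(BJ)/def2-SVP. What has become of the carbon-nitrogen bond of the ring? The optimised structures have C7-N5 measuring 1.36 Å at the reactant end of the path and C7-N5 measuring 1.79 Å at the transition state. The forecast of 2.10 Å for C7-N5 is 0.31 Å longer than the calculated value. And the nitrogen-nitrogen bond that also breaks? Here the calculation has N3-N4 measuring 1.34 Å at the reactant end of the path and N3-N4 measuring 2.37 Å at the transition state. The forecast of 1.95 Å for N3-N4 is 0.42 Å shorter than the calculated value.

Lengths call for a check from the bonding itself. How much of each breaking bond remains at the saddle point? The two appear as C7-N5 with a bond order of 0.49 and N3-N4 with a bond order of 0.20. What of the bonds inside the two fragments? Beside them stand C7-N9 with a bond order of 1.77 and N4-N5 with a bond order of 2.64.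

Has charge moved on the ring atoms? Each atom has to be read against its own starting value. The carbon has 0.11 e on C7 at the reactant end of the path and 0.02 e on C7 at the transition state. The aryl-bearing nitrogen has 0.17 e on N3 at the reactant end of the path and -0.17 e on N3 at the transition state. One atom of the leaving pair has -0.18 e on N5 at the reactant end of the path and 0.01 e on N5 at the transition state. Its partner has -0.11 e on N4 at the reactant end of the path and -0.01 e on N4 at the transition state.

Is there a resting point on the way? The path runs in two stages through a single transition state, with no minimum between them. Which of the two breaking bonds changes sooner along the path? Along the path N3-N4 changes before C7-N5. Finally, where do these changes place the saddle point? C7-N5 has covered 64% of the way to its product bond order at the transition state, and N3-N4 has covered 84% of the way to its product bond order. The blind forecast that C7-N5 would be the more advanced, with N3-N4 trailing, does not hold. On average the two breaking bonds stand at 74% of their change in bond order, with a synchronicity of 0.86 at the transition state. The blind forecast that the transition state would be late holds: the transition state is late.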